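`C=C/[CH:4]=[CH:6]\[CH:7]=[CH:1]/[CH2:8]OC(C)(C)C>>C=C[CH2:4]/[CH:6]=[CH:7]\[CH:1]=[CH:8]\OC(C)(C)C`

`C=C/[CH:4]=[CH:6]\[CH:7]=[CH:1]/[CH2:8]C1CCC1>>C=C[CH2:4]/[CH:6]=[CH:7]\[CH:1]=[CH:8]\C1CCC1`

Taken from left to right as drawn, each of the two reactions is a [1,5]-sigmatropic hydrogen shift.

The single change between the two structures is the group on C8: the tert-butoxy member carries a tert-butoxy group there, the cyclobutyl member a cyclobutyl group. In the tert-butoxy member an oxygen atom is bonded to C8, and that oxygen carries the tert-butyl group; in the cyclobutyl member a ring carbon is bonded to C8. That ring has four carbon atoms. The left-hand side of each reaction is an open chain of seven carbon atoms with three carbon-carbon double bonds, and there C8 holds H8, a second hydrogen and the group. The right-hand side is an isomer with the same chain of atoms, in which C4 holds the former H8 and C8 holds one hydrogen and the group. In both reactions H8-C4 forms and H8-C8 breaks. C8-C1 and C7-C6 each rise to a double bond, while C1-C7 and C6-C4 each drop to a single bond. On both sides of each reaction the group sits directly on C8, an atom whose bonds change, and it stands next to C1. C4 lies four bonds along the chain from C8.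

Lower means further towards the negative; at 1.0 kcal/mol or less apart, two reaction energies are too close to call; both reaction energies are defined alike: the difference between the reactant and the product, each at its lowest located minimum, with the left-hand side subtracted; neither the kind of energy nor the medium changes: each number is an electronic reaction energy in the gas phase; structures are not part of the comparison: reactants and products are those optimised at B3LYP-D3(BJ)/def2-SVP for both levels.

The tert-butoxy member's reaction energy at B3LYP-D3(BJ)/def2-SVP amounts to -0.9 kcal/mol, the cyclobutyl member's to 4.9 kcal/mol; the difference comes to 5.8 kcal/mol, and the lower value belongs to the tert-butoxy member.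

At B3LYP-D3(BJ)/def2-TZVP, -1.2 kcal/mol is computed as the reaction energy of the tert-butoxy member, 4.1 kcal/mol as that of the cyclobutyl member: the tert-butoxy member is lower in reaction energy by 5.3 kcal/mol.

Run the cyclobutyl member's reaction forwards and the tert-butoxy member's backwards, on paper: the energy of that exchange is the cyclobutyl member's reaction energy less the tert-butoxy member's.

The shifts from B3LYP-D3(BJ)/def2-SVP to B3LYP-D3(BJ)/def2-TZVP are -0.3 kcal/mol (the tert-butoxy member) and -0.8 kcal/mol (the cyclobutyl member); that takes the difference from +5.8 kcal/mol to +5.3 kcal/mol: a change of 0.5 kcal/mol.

From 139 reactions of this class 243 pairs were formed and counted: signs aside, the median is 0.4 kcal/mol for a reaction energy's shift and 0.3 kcal/mol for a difference's change, and 0.6 kcal/mol bounds the change in eight pairs out of ten; 143 pairs can be ranked at B3LYP-D3(BJ)/def2-SVP, and at B3LYP-D3(BJ)/def2-TZVP the ranking is unchanged in 124, reversed in none and lost, as too close, in 19; the pairs counted for the class include this pair.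

For a pair of the class that was not counted, carry the difference at B3LYP-D3(BJ)/def2-SVP over unchanged; eight times out of ten the difference at B3LYP-D3(BJ)/def2-TZVP lies within 0.6 kcal/mol of that; of the 143 ranked pairs the ranking survives in 124; one reaction energy alone shifts by 0.4 kcal/mol in the median, more than the 0.3 kcal/mol of a difference but short of double; what is measured is the change of level, not the error of either level.

Held against that rule, this pair's difference changes by 0.5 kcal/mol, within the rule's 0.6 kcal/mol; at B3LYP-D3(BJ)/def2-SVP as at B3LYP-D3(BJ)/def2-TZVP, the lower reaction energy belongs to the tert-butoxy member.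

How often such an estimate holds was counted on some computed cases of the class; for further cases it may hold less often.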